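Notes to self, the step as drawn: `N(c1c(nc(c[c:7]1)Cl)Cl)(C(=O)c1ccccn1)C[CH:2]=[CH2:5]>>c1(ccccn1)C(=O)N1C[CH:2][CH2:5][c:7]2c1c(nc(Cl)c2)Cl`. C7 is the radical carbon of a pyridine ring with two chlorines, and its ring neighbour carries the amide nitrogen. That nitrogen also bears the pyridylcarbonyl group and the allyl group. The methylene of the allyl group is bonded to C2, and C2 is double-bonded to the terminal C5, which carries two hydrogens and no other group. The drawing has one new bond: C5-C7 forms. C5-C2 becomes a single bond, and the product has its radical on C2. Read left to right, the step is a six-membered ring closure by an aryl radical onto an allyl group.

The forecaster reasoned that this radical carbon would be very reactive, and it argued that the electron-poor ring would make it more electrophilic. Trading the alkene pi bond for a strong sigma bond should be strongly exothermic, so the transition state should be early. The forecaster thought the short tether and the planar amide would hold the alkene awkwardly for attack at C5. It reasoned that freezing the rotations of the allyl arm would add a further cost in free energy. An early transition state should leave the forming bond at a length typical of aryl radical addition.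

The computed structure shows C5-C7 measuring 2.34 Å in the transition state, with C5-C2 measuring 1.34 Å in the transition structure. The forecast of 2.30 Å for C5-C7 is 0.04 Å shorter than the calculated value. Set beside that, the computation returns C5-C2 measuring 1.32 Å at the reactant end of the path. The new ring carries C5-C7 at 1.50 Å at the end of the path, with C5-C2 measuring 1.49 Å at the path's end.

Now the energy. Counting starts at the minimum on the reactant side, with gas-phase free energy (Grimme's treatment of low modes, at 298 K and 1 atm). The neural network potential OrbMol v2 yielded both geometries and energies. The step has a 3.8 kcal/mol barrier. On its height, the blind guess of 8.0 kcal/mol for the barrier lies 4.2 kcal/mol over the calculated value. For the whole step the computation gives a reaction energy that comes to -39.2 kcal/mol from start to end of the path. One initial conformer underlies the barrier. The potential was fitted to ωB97M-V with def2-TZVPD.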